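`c1cc([C@H:8]2[CH:5]=[CH:4][O:3]2)ccn1`

Question: which bonds have to be made and broken among O3, C4, C5 and C8 in `c1cc([C@H:8]2[CH:5]=[CH:4][O:3]2)ccn1>>c1cc(/[CH:8]=[CH:5]/[CH:4]=[O:3])ccn1`?

The step drawn here, read from left to right, is a four-electron ring opening of a 2H-oxete.

The one bond to break is O3-C8, the single bond between the ring oxygen and the ring carbon that bears the aromatic substituent. No new bond joins atoms that stand apart in the reactant. The reactant is a ring of four atoms: O3 is bonded to C4 and C8, C4 is double-bonded to C5, and C5 is bonded to C8. C8 is a stereocentre as drawn; it bears one hydrogen and a pyridine ring, joined through the carbon opposite the ring nitrogen. C4 and C5 each bear one hydrogen. O3-C4 rises to a double bond, which makes C4 an aldehyde carbon. C4-C5 drops to a single bond. C5-C8 rises to a double bond, and the product is an open-chain unsaturated aldehyde, with the pyridine ring on C8 and the aldehyde carbon on C5 drawn trans.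

The barriers told here are electronic energies, all at B3LYP-D3(BJ)/def2-SVP; the geometries are those optimised in the gas phase, and a solvent model enters by single-point energies on them; as its zero a barrier has the reactant at its lowest located minimum. From a conductor-like polarizable continuum model of acetonitrile to the SMD (solvation model based on density) continuum model of acetonitrile this step's barrier goes from 18.1 kcal/mol to 18.4 kcal/mol: a change of +0.3 kcal/mol. With 318 steps of this class counted, the barrier shifts by a median of +0.3 kcal/mol, in eight of ten steps by +0.1 kcal/mol to +0.5 kcal/mol; this step, itself counted, lies within that span. Should a further step of the class come up, add 0.3 kcal/mol to the value in the conductor-like model of acetonitrile, and the result estimates that step's barrier in the SMD model of acetonitrile; the margin that goes with the estimate is 0.2 kcal/mol (so far does the span reach from its median); such a margin leaves each model's own error aside; at 0.2 kcal/mol the margin is over half of the median's 0.3 kcal/mol: the rule says which way the barrier shifts rather than how far. Put to this step, the rule gives 18.1 kcal/mol plus 0.3 kcal/mol, or 18.4 kcal/mol: to the tenth the barrier computed in the SMD model of acetonitrile; the barrier in the conductor-like model of acetonitrile, left as it is, lies 0.3 kcal/mol from the value computed in the SMD model of acetonitrile.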